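`O=[C:1]([N:8]=[N+:2]=[N-:3])[C:7]1(C2OCCO2)CCC1>>[N:3]#[N:2].O=[C:1]=[N:8][C:7]1(C2OCCO2)CCC1`

`O=[C:1]([N:8]=[N+:2]=[N-:3])[C:7]1(c2ccccn2)CCC1>>[N:3]#[N:2].O=[C:1]=[N:8][C:7]1(c2ccccn2)CCC1`

The two reactions shown share their class: either one, taken from left to right as drawn, is a Curtius rearrangement.

Both reactions have one molecule on the left-hand side: a cyclobutane ring whose ring carbon C7 bears a carbonyl azide. C7 is bonded to the carbonyl carbon C1, and C1 carries the oxygen and the azide chain of N8, N2 and N3. The right-hand side holds two molecules: dinitrogen, made up of N2 and N3, and an isocyanate in which N8 stands on the ring carbon C7 and C1 stands between N8 and the oxygen. C7-N8 forms, a bond that the left-hand side lacks. C7-C1 breaks, and N8-N2 breaks. C1-N8 rises to a double bond, and N2-N3 rises to a triple bond. The formal charges of the azide are gone on the right-hand side. The changed group is the other substituent on C7. In the 1,3-dioxolan-2-yl member it is a saturated five-membered ring with two oxygens, bonded to C7 through the carbon that lies between those oxygens. In the 2-pyridyl member it is a six-membered pyridine ring, bonded to C7 through the carbon next to the ring nitrogen. On both sides of each reaction this group stands directly on C7, an atom whose bonds change. On the left-hand side it is two bonds from C1, on the right-hand side two bonds from N8.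

At neither level is a structure relaxed again: reactants and products stand as optimised at B3LYP-D3(BJ)/def2-SVP; two reaction energies within 1.0 kcal/mol of each other are too close to call; otherwise the more negative one is named as the lower; both reaction energies are defined alike: the difference between the separate, relaxed molecules of the two sides, with the left-hand side subtracted; only the level changes; the reaction energies stay electronic and in the gas phase. The 1,3-dioxolan-2-yl member's reaction energy at B3LYP-D3(BJ)/def2-SVP amounts to -48.7 kcal/mol, the 2-pyridyl member's to -46.3 kcal/mol: the 1,3-dioxolan-2-yl member is lower in reaction energy by 2.4 kcal/mol. At B3LYP-D3(BJ)/def2-TZVP the reaction energy of the 1,3-dioxolan-2-yl member is -53.6 kcal/mol and that of the 2-pyridyl member -51.0 kcal/mol; the 1,3-dioxolan-2-yl member's reaction energy is the lower of the two, by 2.6 kcal/mol. Run the 2-pyridyl member's reaction forwards and the 1,3-dioxolan-2-yl member's backwards, on paper: the energy of that exchange is the 2-pyridyl member's reaction energy less the 1,3-dioxolan-2-yl member's. As the level changes, the 1,3-dioxolan-2-yl member's reaction energy shifts by -4.9 kcal/mol, the 2-pyridyl member's by -4.7 kcal/mol; with its sign, the difference is +2.4 kcal/mol before and +2.6 kcal/mol after the change, 0.2 kcal/mol apart. In this class, where 297 pairs of 203 reactions are counted, a reaction energy shifts by 4.9 kcal/mol in the median, a difference by 0.2 kcal/mol (sizes only); eight in ten differences change by 0.5 kcal/mol at most; of 148 pairs with a lower member at B3LYP-D3(BJ)/def2-SVP, that member is still the lower at B3LYP-D3(BJ)/def2-TZVP in 136, the other one in none, and the call is too close in 12; this pair is part of that count. On a further pair from this class, the difference at B3LYP-D3(BJ)/def2-TZVP can be put equal to the one at B3LYP-D3(BJ)/def2-SVP, a rule that is off by 0.5 kcal/mol or less eight times out of ten; the ranking is kept in 136 of 148 ranked pairs; one reaction energy alone shifts by 4.9 kcal/mol in the median, at least double the 0.2 kcal/mol of a difference; agreement between the two settings is counted; the accuracy of either level is a separate matter. Held against that rule, this pair's difference changes by 0.2 kcal/mol, within the rule's 0.5 kcal/mol; at B3LYP-D3(BJ)/def2-SVP as at B3LYP-D3(BJ)/def2-TZVP, the lower reaction energy belongs to the 1,3-dioxolan-2-yl member.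

How often such an estimate holds was counted on some computed cases of the class; for further cases it may hold less often.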